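`FC(F)[CH2:9][OH:3].CC/[CH:8]=[N:7]/C>>FC(F)[CH:9]=[O:3].CC[CH2:8][NH:7]C`

`COC[CH2:9][OH:3].CC/[CH:8]=[N:7]/C>>COC[CH:9]=[O:3].CC[CH2:8][NH:7]C`

The two reactions shown share their class: either one, taken from left to right as drawn, is an uncatalysed transfer of two hydrogens from an alcohol to an imine.

One group separates the two reactions: the difluoromethyl member has a difluoromethyl group on C9, and the methoxymethyl member has a methoxymethyl group there. The left-hand side of each reaction holds two molecules: an alcohol, which contains C9, O3, H9 and H3, and an imine, which contains C8 and N7. The right-hand side also holds two molecules: an aldehyde, built around C9 and O3, and an amine, built around C8 and N7. In both members, the right-hand side has two bonds that the left-hand side lacks: H9-C8 forms and H3-N7 forms. Two bonds of the left-hand side are gone: H9-C9 breaks and O3-H3 breaks. C9-O3 rises to a double bond, and C8-N7 drops to a single bond. On each side of each reaction, the changed group sits directly on C9, an atom whose bonds change, and O3 is the next atom along from C9. On the left-hand side, the group belongs to the alcohol and C8 and N7 belong to the imine. On the right-hand side, it belongs to the aldehyde and C8 and N7 belong to the amine, again a separate molecule.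

Both reaction energies are defined alike: the difference between the separate, relaxed molecules of the two sides, with the left-hand side subtracted; which member has the lower, that is the more negative, reaction energy is said only for differences above 1.0 kcal/mol; the four reaction energies are electronic energies, computed for the gas phase; at neither level is a structure relaxed again: reactants and products stand as optimised at B3LYP-D3(BJ)/def2-SVP.

Taken at B3LYP/def2-SVP, the reaction energy is 4.6 kcal/mol in the difluoromethyl member's case and 0.5 kcal/mol in the methoxymethyl member's, so that the methoxymethyl member lies 4.1 kcal/mol lower.

At B3LYP-D3(BJ)/def2-SVP, 4.2 kcal/mol is computed as the reaction energy of the difluoromethyl member, -0.2 kcal/mol as that of the methoxymethyl member, so that the methoxymethyl member lies 4.4 kcal/mol lower.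

The methoxymethyl member's reaction energy less the difluoromethyl member's equals the energy of an exchange on paper, in which the methoxymethyl member's reaction runs forwards and the difluoromethyl member's backwards.

On going from B3LYP/def2-SVP to B3LYP-D3(BJ)/def2-SVP the reaction energy of the difluoromethyl member shifts by -0.4 kcal/mol, the one of the methoxymethyl member by -0.7 kcal/mol; the difference reads -4.1 kcal/mol at B3LYP/def2-SVP and -4.4 kcal/mol at B3LYP-D3(BJ)/def2-SVP and so changes by 0.3 kcal/mol.

For 169 counted pairs from 157 reactions of the class, a reaction energy shifts by 0.5 kcal/mol in the median, a difference by 0.2 kcal/mol (sizes only); eight in ten differences change by 0.6 kcal/mol at most; ranking is possible at B3LYP/def2-SVP for 117 pairs: at B3LYP-D3(BJ)/def2-SVP the ranking comes out the same in 109, opposite in none, too close to call in 8; the pairs counted for the class include this pair.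

On a further pair from this class, no correction is applied: the difference at B3LYP/def2-SVP is taken over at B3LYP-D3(BJ)/def2-SVP, and eight times out of ten that misses by 0.6 kcal/mol or less; in 109 of the 117 ranked pairs the lower member stays the same; one reaction energy alone shifts by 0.5 kcal/mol in the median, at least double the 0.2 kcal/mol of a difference; the accuracy of either level is not what these counts test.

In this pair the difference changes by 0.3 kcal/mol, within the rule's 0.6 kcal/mol; at B3LYP/def2-SVP as at B3LYP-D3(BJ)/def2-SVP, the lower reaction energy belongs to the methoxymethyl member.

How often such an estimate holds was counted on some computed cases of the class; for further cases it may hold less often.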